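What could the forecaster see, and what could it not? It could see the structures, the bonds that change, the level and the medium, and it could see no number of the calculation. The drawing is this: `C[C:5](C)=[S+:4][O-:2].CC(C)[C:1]#[CH:7]>>CC(C)[C:1]1=[CH:7][O:2][S:4][C:5]1(C)C`.

The step drawn here, read from left to right, is a 1,3-dipolar cycloaddition of a sulfine (a thiocarbonyl oxide) to an alkyne.

Partner A is `C[C:5](C)=[S+:4][O-:2]`, which bears O2, S4 and C5, and partner B is `[CH:7]#[C:1]C(C)C`, which bears C1 and C7. C5 carries two methyl groups, C1 carries the isopropyl group, and C7 is the terminal carbon of the triple bond. Two bonds form, C5-C1 and O2-C7, and they close a five-membered ring of C1, C7, O2, S4 and C5. C5-S4 drops to a single bond, and the triple bond between C1 and C7 is drawn as a double bond in the product.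

The forecaster judged partner A to be a weak dipole and partner B to be activated by nothing beyond an alkyl group. It expected the pairing of C5 with C1 to raise the barrier somewhat, because both of these carbons carry alkyl groups. The forecaster inferred a barrier from these two points. It expected O2-C7 to be the shorter forming bond at the transition state because the oxygen end should be the more nucleophilic one and should meet the terminal carbon. It expected C5-C1 to stay longer because of the substituents on both of its carbons. It concluded that the transition state would be central despite the pull of an exothermic step toward the reactant side.

Now to what has to be known, one item at a time. Is there one mode that carries the two sides into each other? The optimised saddle point has a single imaginary frequency of 460i cm-1. Of the stretching of the two forming bonds in the imaginary mode, C5-C1 makes up 51%.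

How far apart do the reacting carbons stand at that point? The calculation finds C5-C1 at 2.31 Å at the transition state. The forecast of 2.35 Å for C5-C1 is 0.04 Å longer than the calculated value and counts as a hit.

The other pair of atoms needs the same check. Here the optimised structure has O2-C7 at 2.06 Å. The forecast of 2.15 Å for O2-C7 is 0.09 Å longer than the calculated value and counts as a hit.

A distance needs a yardstick. The yardstick here is C5-C1 at 1.53 Å at the product end of the path, with O2-C7 at 1.36 Å.

Even then, a distance leaves open how much bonding exists, so a second measure is needed. The bond orders are of Wiberg's kind, in the IAO basis and the charges are IAO charges, at B3LYP-D3(BJ)/def2-SVP. The bond order of C5-C1 at the transition state, 0.32, and that of O2-C7, 0.34, are about the same. The two forming bonds have made 32% of their change in bond order on average at the transition state. The balance between the two forming bonds comes out as a synchronicity of 0.99 at the transition state, and C5-C1 and O2-C7 are about equally far along at the transition state. The bonds present from the start stand at a bond order of 1.30 for C5-S4 at the transition state, a bond order of 2.46 for C1-C7 and a bond order of 1.13 for S4-O2.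

What kind of transition state does this make? The blind forecast that the transition state would be central does not hold: this is an early transition state.

How many stages does the path have? Along the path the bonds change in one stage.

That leaves the question of cost, and cost needs a convention. What follows is enthalpy at ωB97M-V/def2-TZVP on geometries from B3LYP-D3(BJ)/def2-SVP in the gas phase wherever nothing else is named, with each barrier counted from the separated molecules. What does the whole step release? The calculation gives a -41.2 kcal/mol reaction energy in enthalpy between the separate, relaxed molecules of the two sides at ωB97M-V/def2-TZVP//B3LYP-D3(BJ)/def2-SVP in the gas phase.

What is spent on bending the partners, and what comes back from their contact? The 15.5 kcal/mol of electronic energy to distort partner A, the 11.5 kcal/mol of electronic energy to distort partner B and the electronic interaction energy of -11.3 kcal/mol between them add up to the barrier of 15.7 kcal/mol in electronic energy above the separated molecules at B3LYP-D3(BJ)/def2-SVP in the gas phase. The electronic distortion energy of partner A at B3LYP-D3(BJ)/def2-SVP in the gas phase, 15.5 kcal/mol, is larger than that of partner B, 11.5 kcal/mol.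

Which pair of orbitals stands closer? The gap from the HOMO of partner B to the LUMO of partner A at B3LYP-D3(BJ)/def2-SVP, 5.5 eV, is smaller than the gap from the HOMO of partner A to the LUMO of partner B at B3LYP-D3(BJ)/def2-SVP, 7.4 eV.

And a surrounding medium? Going from the gas phase to the SMD (solvation model based on density) continuum model of toluene at B3LYP-D3(BJ)/def2-SVP, in electronic energy, raises the barrier, counted from the separated molecules, by 2.1 kcal/mol. In the polar case, going from the gas phase to the SMD (solvation model based on density) continuum model of acetonitrile at B3LYP-D3(BJ)/def2-SVP, in electronic energy, raises the barrier, counted from the separated molecules, by 3.0 kcal/mol.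

Last comes the height itself, and a sceptic asks for it at every level on hand. On the geometries optimised at B3LYP-D3(BJ)/def2-SVP, the saddle point's and those of the minima on both sides, the barrier in enthalpy above the separated molecules in the gas phase comes to 16.3 kcal/mol at B3LYP-D3(BJ)/def2-SVP, 15.8 kcal/mol at B3LYP-D3(BJ)/6-31G(d), 26.9 kcal/mol at M06-2X/def2-TZVP, 23.4 kcal/mol at ωB97X-D/6-311+G(d,p) and 26.3 kcal/mol at ωB97M-V/def2-TZVP. The blind forecast of 24.0 kcal/mol for the barrier in enthalpy above the separated molecules at ωB97M-V/def2-TZVP//B3LYP-D3(BJ)/def2-SVP in the gas phase lies 2.3 kcal/mol under the calculated value.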